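Same starting structure, two ways out. The ring ketone `COC1=C(OC)[C@H](C(C)C)C1=O` opens to a ketene, and what differs between the paths is the geometry of the new alkene. The E-alkene path is written from `COC1=C(OC)[C@@H](C(C)C)C1=O`, the same ring with the opposite handedness marked at one carbon. The two drawings are mirror images, and either enantiomer can take either path. The molecule is a four-membered ring with one carbonyl carbon, two alkene carbons that each carry a methoxy group, and one carbon that carries a hydrogen and an isopropyl group.

For atom labels, use `CO[C:5]1=[C:6](OC)[C@H:2](C(C)C)[C:9]1=O`. C5 and C6 are the ring alkene carbons, C2 bears the hydrogen and the isopropyl group, and C9 is the carbonyl carbon, bonded to both C2 and C5.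

Now read the bonds off the drawing. C9-C2 breaks, and the ring comes open. C9-C5 rises to a double bond, which gives the ketene end. C6-C2 rises to a double bond. C5-C6 drops to a single bond. No group moves: C2 keeps its hydrogen and isopropyl group, C5 and C6 keep their methoxy groups, and the oxygen stays on C9. One molecule goes in and one comes out.

The labelled steps are `CO[C:5]1=[C:6](OC)[C@H:2](C(C)C)[C:9]1=O>>CO[C:5](/[C:6](OC)=[CH:2]/C(C)C)=[C:9]=O` for the Z-alkene and `CO[C:5]1=[C:6](OC)[C@@H:2](C(C)C)[C:9]1=O>>CO[C:5](/[C:6](OC)=[CH:2]\C(C)C)=[C:9]=O` for the E-alkene. C2 carries two different groups, hydrogen and isopropyl, and C6 carries two different groups, methoxy and C5, so the new double bond can come out in two forms. In the Z-alkene, `CO[C:5](=[C:9]=O)/[C:6](=[CH:2]/C(C)C)OC`, the isopropyl group lies across the double bond from C5, on the side of the methoxy group of C6. In the E-alkene, `CO[C:5](=[C:9]=O)/[C:6](=[CH:2]\C(C)C)OC`, it lies on the side of C5.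

Both paths have the same list of changing bonds, with C9-C2 as the one to watch. That leaves the open questions. Where on the way to the ketene does each saddle point lie? How high is each barrier? Does the alkene geometry show in the barrier, in the reaction energy, in both or in neither? And do the atoms of the breaking bond differ in charge between the two saddle points?

For these notes, bond orders are Wiberg bond orders in the IAO basis and charges are IAO charges, at B3LYP-D3(BJ)/def2-SVP.

So where does each saddle point lie? The transition state is late in both paths.

Now for the energies. What follows is electronic energy at ωB97M-V/def2-TZVP on geometries from B3LYP-D3(BJ)/def2-SVP in the gas phase wherever nothing else is named, with each barrier counted from the reactant at its lowest located minimum.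

Setting the two saddle points side by side, from the E-alkene path to the Z-alkene path the barrier in electronic energy above the reactant at its lowest located minimum at ωB97M-V/def2-TZVP//B3LYP-D3(BJ)/def2-SVP in the gas phase goes down by 3.0 kcal/mol, from 34.1 kcal/mol to 31.1 kcal/mol. The Z-alkene path is favoured over the E-alkene path, of the paths computed.

What sets the two transition states apart? Start with the two ketenes, each measured against the ring. In the calculation, the reaction energy in electronic energy between the separate, relaxed molecules of the two sides at ωB97M-V/def2-TZVP//B3LYP-D3(BJ)/def2-SVP in the gas phase on the E-alkene path, 17.8 kcal/mol, and that on the Z-alkene path, 17.7 kcal/mol, are about the same.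

Next come the two atoms of the breaking bond, C9 and C2. For these atoms, the two paths are about the same in the charge on C9 and the charge on C2, all at the transition state.

One last pair of barriers goes in these notes, from the geometry optimisations. The barrier in electronic energy above the reactant at its lowest located minimum at B3LYP-D3(BJ)/def2-SVP in the gas phase on the E-alkene path, 31.0 kcal/mol, is higher than that on the Z-alkene path, 27.6 kcal/mol.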